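`C=CC[N+:4](=[CH2:6])[O-:8].C[Se][CH:2]=[CH2:3]>>C=CC[N:4]1[CH2:6][C@H:2]([Se]C)[CH2:3][O:8]1`

`C=CC[N+:4](=[CH2:6])[O-:8].C1CC1[CH:2]=[CH2:3]>>C=CC[N:4]1[CH2:6][C@H:2](C2CC2)[CH2:3][O:8]1`

Taken from left to right as drawn, each of the two reactions is a 1,3-dipolar cycloaddition of a nitrone to an alkene.

Both reactions start from the same nitrone: N4 carries an allyl group and is double-bonded to the methylene carbon C6, with a positive formal charge on N4 and a negative one on O8, the oxygen attached to N4. Its partner in each case is an alkene with the double bond C2-C3, where C3 is a plain methylene end and C2 bears a substituent. The right-hand side of each reaction is one molecule, holding a saturated five-membered ring of N4, C6, C2, C3 and O8 in that order. Two bonds are new on the right: C6-C2 forms and O8-C3 forms, and these close the ring. C6-N4 drops to a single bond, C2-C3 drops to a single bond, and the charges on N4 and O8 are gone. The one group that differs is the substituent on C2. In the methylseleno member, C2 holds a methylseleno group through its selenium atom; in the cyclopropyl member, C2 holds a cyclopropyl group through one of its ring carbons. On the left that group stands on the alkene carbon C2; on the right it stands on the same atom, now a ring carbon between C6 and C3. On both sides, then, it sits directly on an atom whose bonds change.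

Right-hand side less left-hand side, taken between the separate, relaxed molecules of the two sides: that is either member's reaction energy; the structures of reactants and products were optimised once, at B3LYP-D3(BJ)/def2-SVP, and both levels use them; only the level changes; the reaction energies stay electronic and in the gas phase; which member has the lower, that is the more negative, reaction energy is said only for differences above 1.0 kcal/mol.

Taken at B3LYP-D3(BJ)/def2-SVP, the reaction energy is -30.0 kcal/mol in the methylseleno member's case and -29.3 kcal/mol in the cyclopropyl member's, 0.7 kcal/mol from each other: no lower member is named.

The reaction energies at B3LYP-D3(BJ)/def2-TZVP are -23.9 kcal/mol (the methylseleno member) and -22.6 kcal/mol (the cyclopropyl member); the methylseleno member's reaction energy is the lower of the two, by 1.3 kcal/mol.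

Subtracting the methylseleno member's reaction energy from the cyclopropyl member's gives the energy of a formal exchange: the cyclopropyl member's reaction forwards, the methylseleno member's backwards.

From B3LYP-D3(BJ)/def2-SVP to B3LYP-D3(BJ)/def2-TZVP, +6.1 kcal/mol is the shift of the methylseleno member's reaction energy and +6.7 kcal/mol that of the cyclopropyl member's; the difference between the two changes by 0.6 kcal/mol, from +0.7 kcal/mol to +1.3 kcal/mol.

Within the class (286 counted pairs from 353 reactions), the median sizes are 7.1 kcal/mol for the shift of a reaction energy and 0.6 kcal/mol for the change of a difference; in eight pairs out of ten the change stays at 1.1 kcal/mol or less; 195 pairs can be ranked at B3LYP-D3(BJ)/def2-SVP, and at B3LYP-D3(BJ)/def2-TZVP the ranking is unchanged in 176, reversed in none and lost, as too close, in 19; this pair is one of the pairs counted for the class.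

Given a further pair from this class, take the difference as it stands at B3LYP-D3(BJ)/def2-SVP and use that value at B3LYP-D3(BJ)/def2-TZVP: eight pairs out of ten stay within 1.1 kcal/mol; the lower member stays the lower in 176 of 195 pairs that can be ranked; single reaction energies are shifted at least twice as much, 7.1 kcal/mol against 0.6 kcal/mol in the median; what is measured is the change of level, not the error of either level.

This pair: a change of 0.6 kcal/mol in the difference, within the 1.1 kcal/mol that covers eight pairs in ten; and a ranking is possible at B3LYP-D3(BJ)/def2-TZVP (the methylseleno member lower) but not at B3LYP-D3(BJ)/def2-SVP.

How often such an estimate holds was counted on some computed cases of the class; for further cases it may hold less often.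

The reaction energies are better taken from ωB97M-V/def2-TZVP, which on the same geometries gives -34.0 kcal/mol for the methylseleno member and -33.3 kcal/mol for the cyclopropyl member.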